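The bonds to be made in `O=c1o[cH:8][cH:3][cH:2][cH:5]1.CC[C:4](C)=[CH2:6]>>CC[C@@:4]1(C)[C@H:5]2C(=O)O[C@H:8]([CH:3]=[CH:2]2)[CH2:6]1` are C5-C4 and C8-C6, and the drawing marks no bond as broken outright. C5 and C8 are the two ring carbons of the pyrone that flank the ring's ester group: C5 carries the carbonyl carbon, and C8 carries the ring oxygen. C4 bears the methyl and ethyl groups, and C6 is the methylene end of the alkene. Across the step, C4-C6 drops to a single bond, C5-C2 and C3-C8 each drop to a single bond, and C2-C3 rises to a double bond. The step drawn here, read from left to right, is a Diels-Alder reaction of a 2-pyrone with an alkene.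

How high is this step? Which number stands for "the barrier" once the vibrations, the standard state and the level of theory are changed, all at one and the same saddle point?

What follows is electronic energy at ωB97M-V/def2-TZVP on geometries from B3LYP-D3(BJ)/def2-SVP in the gas phase, with each barrier counted from the separated molecules, wherever nothing else is named. The calculation gives the step a barrier of 21.4 kcal/mol at ωB97M-V/def2-TZVP//B3LYP-D3(BJ)/def2-SVP in the gas phase, in electronic energy, above the separated molecules. Zero-point energy is the first term to enter, and the saddle point then carries a barrier of 22.8 kcal/mol at ωB97M-V/def2-TZVP//B3LYP-D3(BJ)/def2-SVP in the gas phase, in electronic energy with zero-point energy, above the separated molecules. Enthalpy comes next, with a barrier of 22.2 kcal/mol at ωB97M-V/def2-TZVP//B3LYP-D3(BJ)/def2-SVP in the gas phase, in enthalpy, above the separated molecules. At B3LYP-D3(BJ)/def2-SVP in the gas phase, enthalpy in place of electronic energy moves the barrier, counted from the separated molecules, by 0.8 kcal/mol: the two values count as about the same. Free energy is the next kind, and the harmonic treatment gives a barrier of 36.4 kcal/mol at ωB97M-V/def2-TZVP//B3LYP-D3(BJ)/def2-SVP in the gas phase, in free energy (harmonic, 1 atm), above the separated molecules. At B3LYP-D3(BJ)/def2-SVP in the gas phase, free energy (harmonic, 1 atm) in place of electronic energy raises the barrier, counted from the separated molecules, by 15.0 kcal/mol.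

The treatment of low modes after Grimme gives each vibration an entropy between that of a harmonic oscillator and that of a free rotor, closer to the rotor the softer the vibration, while zero-point energy and enthalpy stay harmonic. That treatment gives the step a barrier of 36.6 kcal/mol at ωB97M-V/def2-TZVP//B3LYP-D3(BJ)/def2-SVP in the gas phase, in free energy (low modes after Grimme, 1 atm), above the separated molecules. Last comes the standard state: the harmonic treatment gives a barrier of 34.5 kcal/mol at ωB97M-V/def2-TZVP//B3LYP-D3(BJ)/def2-SVP in the gas phase, in free energy (harmonic, 1 M), above the separated molecules, and the treatment after Grimme gives a barrier of 34.7 kcal/mol at ωB97M-V/def2-TZVP//B3LYP-D3(BJ)/def2-SVP in the gas phase, in free energy (low modes after Grimme, 1 M), above the separated molecules.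

Now the electronic energy again, with the geometries held and the functional and basis set exchanged. Level after level on the same structures (the saddle point and the minima on both sides, from B3LYP-D3(BJ)/def2-SVP), the barrier in electronic energy above the separated molecules in the gas phase reads 17.1 kcal/mol at B3LYP-D3(BJ)/def2-SVP, 21.1 kcal/mol at B3LYP-D3(BJ)/def2-TZVP, 21.3 kcal/mol at ωB97X-D/6-311+G(d,p), 19.8 kcal/mol at ωB97X-D/def2-SVP and 21.4 kcal/mol at ωB97M-V/def2-TZVP. For the basis set alone, with B3LYP-D3(BJ)/def2-SVP as the reference, B3LYP-D3(BJ)/def2-TZVP//B3LYP-D3(BJ)/def2-SVP gives a barrier, counted from the separated molecules, that is 4.0 kcal/mol higher, in electronic energy in the gas phase. For the functional alone, with B3LYP-D3(BJ)/def2-SVP as the reference, ωB97X-D/def2-SVP//B3LYP-D3(BJ)/def2-SVP gives a barrier, counted from the separated molecules, that is 2.7 kcal/mol higher, in electronic energy in the gas phase. With both exchanged, with B3LYP-D3(BJ)/def2-SVP as the reference, ωB97X-D/6-311+G(d,p)//B3LYP-D3(BJ)/def2-SVP gives a barrier, counted from the separated molecules, that is 4.2 kcal/mol higher, in electronic energy in the gas phase.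

Where does the step lead? The step ends with a reaction energy of -17.7 kcal/mol at B3LYP-D3(BJ)/def2-SVP in the gas phase, in electronic energy, between the minima at the two ends of the path. The calculation also returns a reaction energy of -24.6 kcal/mol at ωB97M-V/def2-TZVP//B3LYP-D3(BJ)/def2-SVP in the gas phase, in electronic energy, between the minima at the two ends of the path.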